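Start with the drawing. The methoxy member is `CO/[CH:2]=[CH:7]\[CH:9]=[CH2:6].N#C[C:4]#[C:1]C#N>>CO[C@H:2]1[CH:7]=[CH:9][CH2:6][C:4](C#N)=[C:1]1C#N`. In the diene `CO/[CH:2]=[CH:7]\[CH:9]=[CH2:6]` the methoxy group sits directly on C2, one terminus of the four-carbon chain C2, C7, C9, C6, and C6 at the other terminus is a bare methylene end. In the partner `N#C[C:4]#[C:1]C#N` each of the alkyne carbons C4 and C1 bears a cyano group. The chloro member is the same reaction with `Cl/[CH:2]=[CH:7]\[CH:9]=[CH2:6]`: chlorine on C2 and everything else unchanged. So the varied group stands on an atom that gains a bond, not one or two atoms away from it. The drawn product shows which bonds: C6-C4 forms and C2-C1 forms, closing a six-membered ring of C2, C7, C9, C6, C4 and C1. C9-C7 rises to a double bond, C4-C1 drops from a triple to a double bond, and C6-C9 and C7-C2 each drop to a single bond.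

From the structures alone the forecaster reasoned that the diene would push electrons into the empty orbital of the alkyne. It expected the methoxy group to be a much stronger donor than chlorine. The forecaster thought that the methoxy group would raise the occupied orbital of the diene considerably, and that chlorine would barely raise it. It reasoned that a narrower gap between the reacting orbitals would mean a lower barrier. The forecaster expected the methoxy member to have the lower barrier, and it guessed a size for the difference.

Unless something else is named, barriers are counted from the separated molecules and given in electronic energy, in the gas phase, at ωB97M-V/def2-TZVP//B3LYP-D3(BJ)/def2-SVP. The blind forecast that the methoxy member would have the lower barrier holds: the barrier in electronic energy above the separated molecules at ωB97M-V/def2-TZVP//B3LYP-D3(BJ)/def2-SVP in the gas phase for the chloro member, 22.2 kcal/mol, is higher than that for the methoxy member, 14.5 kcal/mol. As for the size of the gap, the blind forecast of 4.0 kcal/mol for the gap by which the methoxy member would lie below the other, both barriers taken in electronic energy above the separated molecules at ωB97M-V/def2-TZVP//B3LYP-D3(BJ)/def2-SVP in the gas phase, came out 3.7 kcal/mol too small. With chlorine on C2 in place of the methoxy group, the barrier in electronic energy above the separated molecules at ωB97M-V/def2-TZVP//B3LYP-D3(BJ)/def2-SVP in the gas phase of the chloro member lies 7.7 kcal/mol above that of the methoxy member.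

Now the two transition states, one bond at a time. The varied group stands on C2. The next bond to ask about is C2-C1. In the optimised structures, C2-C1 at the transition state of the chloro member, 2.37 Å, is shorter than that bond at the transition state of the methoxy member, 2.50 Å. The other new bond reaches the methylene end C6 at the opposite terminus of the diene. There, C6-C4 at the transition state of the methoxy member, 2.15 Å, is shorter than that bond at the transition state of the chloro member, 2.22 Å. Then each member on its own. Within the methoxy member, C2-C1 at the transition state of the methoxy member, 2.50 Å, is longer than C6-C4, 2.15 Å. Within the chloro member, C2-C1 at the transition state of the chloro member, 2.37 Å, is longer than C6-C4, 2.22 Å.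

Lengths are one measure and bond orders another. By bond order is meant the Wiberg bond order in the IAO basis, at B3LYP-D3(BJ)/def2-SVP. For the two new bonds, the mean share of their change in bond order that the two forming bonds have made at the transition state of the methoxy member, 28%, and that at the transition state of the chloro member, 28%, are about the same. How evenly do they change? The synchronicity at the transition state of the methoxy member, 0.70, is smaller than that at the transition state of the chloro member, 0.89. On the place of the saddle point along the path, the transition state is early in both members. At the end of the step stand the two ring products: the reaction energy in electronic energy between the separate, relaxed molecules of the two sides at ωB97M-V/def2-TZVP//B3LYP-D3(BJ)/def2-SVP in the gas phase for the chloro member, -68.0 kcal/mol, is lower than that for the methoxy member, -66.2 kcal/mol. The method behind the geometries has its own pair of barriers: the barrier in electronic energy above the separated molecules at B3LYP-D3(BJ)/def2-SVP in the gas phase for the methoxy member, 9.2 kcal/mol, is lower than that for the chloro member, 17.2 kcal/mol.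

And the C2-C1 distance at the transition state: how does it go with the barrier in this pair?

In this pair the lower barrier in electronic energy above the separated molecules at ωB97M-V/def2-TZVP//B3LYP-D3(BJ)/def2-SVP in the gas phase goes with the longer C2-C1 distance at the transition state.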